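`[H]/[N:6]=[CH:5]/[N:9]=[CH:4]\O.C=[CH:3]O`

Take the ring of six atoms in which the bonds change at the saddle point: C3, C4, N9, C5, N6 and H3. Where do these atoms come from? C3 and H3 belong to `C=[CH:3]O`, where C3 carries a hydroxyl group and is double-bonded to a methylene end. The other four belong to `[H]/[N:6]=[CH:5]/[N:9]=[CH:4]\O`, a chain running N6, C5, N9, C4, with a hydroxyl group on C4.

What has to happen? You can read it off the drawings. C4-C3 forms, N6-H3 forms and C3-H3 breaks, so H3 passes from carbon to nitrogen. Along the chain, N6-C5 drops to a single bond, C5-N9 rises to a double bond and C4-N9 drops to a single bond. The product is `C=C(O)C(O)/N=C\N`.

The saddle point and the minima on both sides were optimised at B3LYP-D3(BJ)/def2-SVP in the gas phase. Every other level here is a single point on those structures. So two questions are open for you. How high is the barrier at the geometry's own level? And what number does each other level give for these structures?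

You need one convention before any number: what follows is electronic energy at B3LYP-D3(BJ)/def2-SVP in the gas phase wherever nothing else is named, with each barrier counted from the separated molecules. For this step the calculation gives a 42.3 kcal/mol barrier in electronic energy above the separated molecules at B3LYP-D3(BJ)/def2-SVP in the gas phase.

Now the other levels. Take the one with the same basis set and no dispersion term. Its single point comes to a 47.5 kcal/mol barrier in electronic energy above the separated molecules at B3LYP/def2-SVP//B3LYP-D3(BJ)/def2-SVP in the gas phase. Next, change both the functional and the basis set. This level yields a 47.4 kcal/mol barrier in electronic energy above the separated molecules at M06-2X/def2-TZVP//B3LYP-D3(BJ)/def2-SVP in the gas phase. The last level keeps that basis set and brings a functional of its own. On these structures you get a 47.9 kcal/mol barrier in electronic energy above the separated molecules at ωB97M-V/def2-TZVP//B3LYP-D3(BJ)/def2-SVP in the gas phase.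

Now set each level against the geometry's own. What does the dispersion term do? At B3LYP-D3(BJ)/def2-SVP, in electronic energy, the D3(BJ) dispersion term lowers the barrier, counted from the separated molecules, by 5.2 kcal/mol. How large is the shift for the next level in our order? Going from B3LYP-D3(BJ)/def2-SVP to M06-2X/def2-TZVP//B3LYP-D3(BJ)/def2-SVP, in electronic energy in the gas phase, raises the barrier, counted from the separated molecules, by 5.1 kcal/mol. And for the last one? Going from B3LYP-D3(BJ)/def2-SVP to ωB97M-V/def2-TZVP//B3LYP-D3(BJ)/def2-SVP, in electronic energy in the gas phase, raises the barrier, counted from the separated molecules, by 5.6 kcal/mol.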